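Student: What would someone expect of the step `[H]/N=C/[CH2:5][O:2][CH2:7][CH2:6]C>>[H]/N=C/[CH-:5][O+:2]=[CH2:7].C[CH3:6]` from the drawn structures alone, and how high does the calculation put the barrier?

Tutor: The forecaster thought of a fragmentation of the ether in a single event. Let me lay out what the drawing shows, and then come back to that reasoning.

The reactant `[H]/N=C/[CH2:5][O:2][CH2:7][CH2:6]C` carries an imine carbon next to C5, and C5 is bonded to O2. On the other side of O2 sits the propyl chain, beginning with C7 and continuing to C6. In the step, C5-H5 breaks and C6-H5 forms. C7-C6 breaks in the same step. C6 departs with its methyl neighbour and H5 as ethane, `C[CH3:6]`. What remains is `[H]/N=C/[CH-:5][O+:2]=[CH2:7]`, drawn with a negative formal charge on C5 and a positive one on O2. The reacting atoms H5, C5, O2, C7 and C6 form a ring of five atoms at the transition state.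

Now the reasoning. The forecaster judged a ring of five atoms to be less comfortable than a ring of six. It reasoned that C6 is a saturated carbon, so nothing unsaturated would pull the hydrogen across. The forecaster argued that charge separation would have to develop with no surroundings to soften it, and it expected a very high barrier for that reason. The forecaster assumed that a product with separated formal charges would cost much energy. It concluded that the transition state should therefore be late. From that lateness the forecaster expected C7-C6 to be stretched a long way. It also expected C6-H5 to be already fairly short, somewhat above its length in ethane.

Let us turn to the calculated geometry. At the start the calculation gives C7-C6 measuring 1.53 Å at the reactant end of the path and C5-H5 measuring 1.11 Å. The saddle point shows lengths of 1.33 Å for C6-H5 and 1.49 Å for C5-H5 and 2.22 Å for C7-C6 at the transition state. At the far end the calculation gives C6-H5 measuring 1.10 Å at the product end of the path.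

To ask how far each bond has come, we need a convention: the charges are IAO charges and the bond orders are of Wiberg's kind, in the IAO basis, at B3LYP-D3(BJ)/def2-SVP. By that count, C6-H5 has made 55% of its change in bond order at the transition state, and C5-H5 has made 58% of its change in bond order. For the carbon-carbon bond, C7-C6 has made 60% of its change in bond order. The calculation also gives C7-O2 with a bond order of 1.24. As a summary figure, on average the three forming and breaking bonds stand at 58% of their change in bond order. On the course of the path, the path runs in one stage.

The charges tell where electron density gathers. The calculation gives C6 with a charge of -0.24 e at the reactant end of the path and C6 with a charge of -0.36 e at the transition state. For the carbon that gives up the hydrogen it gives C5 with a charge of -0.04 e at the reactant end of the path and C5 with a charge of -0.12 e at the transition state.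

Now we need energies, and a convention for them as well: what follows is electronic energy at ωB97M-V/def2-TZVP on geometries from B3LYP-D3(BJ)/def2-SVP in the gas phase wherever nothing else is named, with each barrier counted from the minimum at the reactant end of the path. The calculation gives an 89.0 kcal/mol barrier in electronic energy above the minimum at the reactant end of the path at ωB97M-V/def2-TZVP//B3LYP-D3(BJ)/def2-SVP in the gas phase. Across the three methods, the same saddle point gives a barrier in electronic energy above the minimum at the reactant end of the path in the gas phase of 82.0 kcal/mol at B3LYP-D3(BJ)/def2-SVP, 88.7 kcal/mol at M06-2X/def2-TZVP and 89.0 kcal/mol at ωB97M-V/def2-TZVP. For the whole step the calculation gives a reaction energy of 57.4 kcal/mol in electronic energy between the minima at the two ends of the path at ωB97M-V/def2-TZVP//B3LYP-D3(BJ)/def2-SVP in the gas phase.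

That leaves the verdicts, item by item. On the barrier: the blind forecast of 75.0 kcal/mol for the barrier in electronic energy above the minimum at the reactant end of the path at ωB97M-V/def2-TZVP//B3LYP-D3(BJ)/def2-SVP in the gas phase came out 14.0 kcal/mol too low. On the position of the saddle point: the blind forecast that the transition state would be late does not hold: the transition state is central. On the bond to hydrogen that forms: the blind forecast of 1.35 Å for C6-H5 at the transition state came out 0.02 Å too long, which counts as a hit. On the carbon-carbon bond that breaks: the forecast of 2.15 Å for C7-C6 came out 0.07 Å too short, which counts as a hit.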